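Let us start with what is drawn on the board. One partner is `C[CH:8]=[O:6]`: its carbonyl carbon C8 carries a methyl group and a hydrogen, and it is double-bonded to O6. The other partner is `C[C:5](N)=[O:1]`: its carbonyl carbon C5 carries a methyl group and an amino group, and it is double-bonded to O1. The product is `C[C@@H:8]1[O:6][C@@:5](C)(N)[O:1]1`, a ring of two carbons and two oxygens in alternation, with the same groups still on their carbons.

We read the bond changes straight from these drawings. C5-O6 forms and O1-C8 forms, each linking the oxygen of one carbonyl group to the carbon of the other. C5-O1 drops to a single bond, and C8-O6 drops to a single bond. At the saddle point the reacting atoms C5, O1, C8 and O6 form a ring of four atoms.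

Now we ask our questions. How high is the barrier for closing this ring? And what does that number become when we keep the optimised structures and change only the level of the energy?

Before any energy goes on the board we fix our convention: unless something else is named, an energy here is an electronic energy at B3LYP-D3(BJ)/def2-SVP in the gas phase, and a barrier is counted from the separated molecules. For the geometry's own level we write down a barrier of 35.5 kcal/mol in electronic energy above the separated molecules at B3LYP-D3(BJ)/def2-SVP in the gas phase.

We take the nearest relative by name next, for which the single points give a barrier of 39.9 kcal/mol in electronic energy above the separated molecules at B3LYP/def2-SVP//B3LYP-D3(BJ)/def2-SVP in the gas phase. Set against our starting value, going from B3LYP-D3(BJ)/def2-SVP to B3LYP/def2-SVP//B3LYP-D3(BJ)/def2-SVP, in electronic energy in the gas phase, raises the barrier, counted from the separated molecules, by 4.4 kcal/mol.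

Then we turn to the two levels with the other basis set. From the one we get a barrier of 36.1 kcal/mol in electronic energy above the separated molecules at M06-2X/def2-TZVP//B3LYP-D3(BJ)/def2-SVP in the gas phase. Here going from B3LYP-D3(BJ)/def2-SVP to M06-2X/def2-TZVP//B3LYP-D3(BJ)/def2-SVP, in electronic energy in the gas phase, moves the barrier, counted from the separated molecules, by 0.5 kcal/mol, which counts as about the same.

The remaining level yields a barrier of 35.3 kcal/mol in electronic energy above the separated molecules at ωB97M-V/def2-TZVP//B3LYP-D3(BJ)/def2-SVP in the gas phase. For this comparison, going from B3LYP-D3(BJ)/def2-SVP to ωB97M-V/def2-TZVP//B3LYP-D3(BJ)/def2-SVP, in electronic energy in the gas phase, moves the barrier, counted from the separated molecules, by 0.3 kcal/mol, which counts as about the same.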